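What changes in this epoxidation when the methyl group on the peracid is replaced by a trifluoromethyl group?

Let us begin with what the drawing shows. The methyl member runs as `CC(=O)/[CH:1]=[CH:2]/C(C)C.C[C:7](=[O:10])[O:3][OH:9]>>CC(=O)[C@H:1]1[C@H:2](C(C)C)[O:9]1.C[C:7]([OH:10])=[O:3]`. On the alkene, C1 carries the acetyl group and C2 carries the isopropyl group. In the peracid, O9 bears H9 and is joined to O3; O3 sits on C7, and C7 also carries O10 and the group that varies. The trifluoromethyl member has the identical alkene and takes `[O:10]=[C:7]([O:3][OH:9])C(F)(F)F` as its peracid. Reading across the arrow, C1-O9 and C2-O9 form and close the epoxide ring, O9-H9 and O9-O3 break, and H9-O10 forms. The varied group stands on C7, and C7 is the neighbour of O3, which loses O9, and of O10, which takes up H9.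

From these structures the forecaster reasoned that the trifluoromethyl group would pull electron density away from the peracid. The forecaster expected this pull to make O9 more electrophilic. It expected the departing fragment to be a much better leaving group as well. The methyl group should give a less reactive peracid. The forecaster argued that the ketone would deactivate the alkene and so make the peracid's electrophilicity count for more. The forecaster expected the trifluoromethyl member to have the lower barrier, and it guessed a figure for the gap.

Throughout, the level is ωB97M-V/def2-TZVP//B3LYP-D3(BJ)/def2-SVP in the gas phase, the energies are given in electronic energy and a barrier is counted from the separated molecules, unless something else is named. On the direction of the effect, the blind forecast that the trifluoromethyl member would have the lower barrier holds: the barrier in electronic energy above the separated molecules at ωB97M-V/def2-TZVP//B3LYP-D3(BJ)/def2-SVP in the gas phase for the trifluoromethyl member, 17.7 kcal/mol, is lower than that for the methyl member, 23.5 kcal/mol. The blind forecast of 5.0 kcal/mol for the gap by which the trifluoromethyl member would lie below the other, both barriers taken in electronic energy above the separated molecules at ωB97M-V/def2-TZVP//B3LYP-D3(BJ)/def2-SVP in the gas phase, came out 0.8 kcal/mol too small, which counts as a hit. Read from the methyl side, the barrier in electronic energy above the separated molecules at ωB97M-V/def2-TZVP//B3LYP-D3(BJ)/def2-SVP in the gas phase of the methyl member lies 5.8 kcal/mol above that of the trifluoromethyl member.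

Now we can look inside the two transition states. For this, bond orders are Wiberg bond orders in the IAO basis, at B3LYP-D3(BJ)/def2-SVP. Begin at the peroxide end, close to the group that varies: for O9-H9, the share of its change in bond order that O9-H9 has made at the transition state of the trifluoromethyl member, 6%, is smaller than that at the transition state of the methyl member, 12%. Across at the alkene, on C2-O9, the share of its change in bond order that C2-O9 has made at the transition state of the methyl member, 35%, is larger than that at the transition state of the trifluoromethyl member, 27%. The two members are about the same in the mean share of their change in bond order that the several forming and breaking bonds have made, the share of its change in bond order that C1-O9 has made, the share of its change in bond order that H9-O10 has made, the share of its change in bond order that O9-O3 has made and the synchronicity, all at the transition state.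

The bonds of each member can also be set against one another. At the transition state of the methyl member, C2-O9 and C1-O9 are about equally far along, and O9-O3 is further along than O9-H9 at the transition state of the methyl member. C1-O9 and C2-O9 are about equally far along at the transition state of the trifluoromethyl member, and at the transition state of the trifluoromethyl member, O9-H9 is less advanced than O9-O3. As for the place on the path, the transition state is early in both members.

At the end of the step, the reaction energy in electronic energy between the separate, relaxed molecules of the two sides at ωB97M-V/def2-TZVP//B3LYP-D3(BJ)/def2-SVP in the gas phase for the trifluoromethyl member, -53.7 kcal/mol, is lower than that for the methyl member, -50.3 kcal/mol. Finally, for a second look at the two barriers, the barrier in electronic energy above the separated molecules at B3LYP-D3(BJ)/def2-SVP in the gas phase for the trifluoromethyl member, 6.6 kcal/mol, is lower than that for the methyl member, 10.8 kcal/mol.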